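On seeing the two structures, the forecaster thought of a five-atom ring closing in one go. What can be read from the drawings alone? The reaction is `CC(=O)[C:7]#[N+:3][O-:8].C1CC1[C:2]#[CH:9]>>CC(=O)[c:7]1[n:3][o:8][c:2](C2CC2)[cH:9]1`. One molecule carries an acetyl group on C7, which is joined to N3, and N3 is joined to O8; nitrogen bears a formal positive charge and oxygen a formal negative one. The other molecule is an alkyne with a cyclopropyl ring on C2 and a hydrogen on C9. To fix the names, partner A is `CC(=O)[C:7]#[N+:3][O-:8]`, which bears N3, C7 and O8, and partner B is `[CH:9]#[C:2]C1CC1`, which bears C2 and C9. In the product C7-C9 is a new bond and O8-C2 is a new bond, and a ring of five atoms has closed.

What did the forecaster make of the substituents? The forecaster reasoned that the acetyl group would pull electron density out of its molecule and leave C7 as the electrophilic end. It reasoned that the cyclopropyl group would act as a mild donor and would steady positive character growing at C2. The alkyne was therefore expected to play the nucleophile, and C9 was expected to reach toward C7. The forecaster argued that an acceptor on one side and a donor on the other should keep the barrier moderate for a cycloaddition. It thought the complex of the two molecules would be shallow, so that counting from it should change the estimate only slightly.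

And the geometry? The forecaster pictured a saddle point with unequal forming bonds. The carbon-carbon contact was expected to be the shorter of the two, and the oxygen-carbon contact was expected to be the longer. The forecaster reasoned that the polarisation should push in this direction, and it thought that the oxygen end of such a molecule would tend to bond late. Since a ring of the product's kind is made from a triple bond and a charged three-atom unit, the forecaster expected a large release of energy. From that release it inferred a saddle point that should lie early, with both contacts expected to stand well above their final lengths.

Now to the calculation, one question at a time. What has to be known about the carbon-carbon contact is its length at the saddle point and at the end of the path. The optimised structures have C7-C9 measuring 2.13 Å at the transition state and C7-C9 measuring 1.42 Å at the product end of the path. The blind forecast of 2.15 Å for C7-C9 at the transition state was 0.02 Å too long, which counts as a hit.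

How long is the oxygen-carbon contact at the same two points? The computed geometry shows O8-C2 measuring 2.86 Å and O8-C2 measuring 1.35 Å at the product end of the path. On this second distance, the blind forecast of 2.50 Å for O8-C2 at the transition state was 0.36 Å too short.

A length alone does not tell how much bonding is present, and a measure of bonding needs a definition: the charges are IAO charges and the bond orders are of Wiberg's kind, in the IAO basis, at B3LYP-D3(BJ)/def2-SVP. With that fixed, C7-C9 has made 21% of its change in bond order at the transition state, and O8-C2 has made 9% of its change in bond order. In the calculation, the two forming bonds have made 15% of their change in bond order on average. Where, then, does the saddle point stand on the path? The blind forecast that the transition state would be early holds: this is an early transition state.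

Which way does charge move between the two molecules? The orbital energies are one thing to consult: the gap from the HOMO of partner B to the LUMO of partner A at B3LYP-D3(BJ)/def2-SVP, 4.6 eV, is smaller than the gap from the HOMO of partner A to the LUMO of partner B at B3LYP-D3(BJ)/def2-SVP, 8.5 eV. The fragment charges are the other, and they say that partner B has given up 0.09 e of charge at the transition state.

What does it cost to bring each molecule into shape? An energy needs its convention stated beforehand: the level is ωB97M-V/def2-TZVP//B3LYP-D3(BJ)/def2-SVP in the gas phase and the energies are given in electronic energy, unless something else is named; a barrier is counted from the complex of the two partners. For the two deformations, the electronic distortion energy of partner A at B3LYP-D3(BJ)/def2-SVP in the gas phase, 13.8 kcal/mol, is larger than that of partner B, 2.7 kcal/mol. Against these costs stands an electronic interaction energy of -11.8 kcal/mol between the two distorted partners at the transition state at B3LYP-D3(BJ)/def2-SVP in the gas phase.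

How much energy is released over the whole step? The computed path ends with a reaction energy of -85.7 kcal/mol in electronic energy between the minima at the two ends of the path at ωB97M-V/def2-TZVP//B3LYP-D3(BJ)/def2-SVP in the gas phase.

The remaining question is the height of the climb. The calculation gives a barrier of 14.0 kcal/mol in electronic energy above the complex of the two partners at ωB97M-V/def2-TZVP//B3LYP-D3(BJ)/def2-SVP in the gas phase. Set against that figure, the blind forecast of 12.5 kcal/mol for the barrier in electronic energy above the complex of the two partners at ωB97M-V/def2-TZVP//B3LYP-D3(BJ)/def2-SVP in the gas phase was 1.5 kcal/mol too low, which counts as a hit.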